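`Clc1ccc(/[CH:2]=[S+:5]/[O-:1])cc1.N#CC[C:7]#[CH:6]>>N#CC[C:7]1=[CH:6][C@H:2](c2ccc(Cl)cc2)[S:5][O:1]1`

`Clc1ccc(/[CH:2]=[S+:5]/[O-:1])cc1.C[C:7]#[CH:6]>>C[C:7]1=[CH:6][C@H:2](c2ccc(Cl)cc2)[S:5][O:1]1`

One class holds both reactions shown: taken from left to right as drawn, either one is a 1,3-dipolar cycloaddition of a sulfine (a thiocarbonyl oxide) to an alkyne.

One thing separates the cyanomethyl member, drawn first, from the methyl member, drawn second: the group on C7, a cyanomethyl group in the one and a methyl group in the other. The left-hand side of each holds the same sulfine, whose C2 bears a hydrogen and a para-chlorophenyl ring and is joined by a double bond to S5, with the positive charge on S5 and the negative charge on O1. Beside it stands a terminal alkyne: C6, with its hydrogen, triple-bonded to C7. The right-hand side of each holds a single molecule, a five-membered ring running O1, S5, C2, C6, C7, with no formal charges. That ring has two bonds that the left-hand side lacks: C2-C6 and O1-C7. No link between two atoms is gone altogether, but C2-S5 drops to a single bond, and C6-C7 is a triple bond on the left and a double bond on the right. The changed group sits on C7 on both sides, directly on an atom whose bonds change: on the left an alkyne carbon, on the right the ring carbon that holds O1. In the cyanomethyl member the methylene carbon is the atom attached to C7, and the cyano group stands one carbon away from C7.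

Two reaction energies within 1.0 kcal/mol of each other are too close to call; otherwise the more negative one is named as the lower; what is compared throughout is the electronic reaction energy in the gas phase; one definition serves both members: right-hand side less left-hand side, taken between the separate, relaxed molecules of the two sides; reactants and products keep the structures optimised at B3LYP-D3(BJ)/def2-SVP, at whichever level their energy is computed.

The cyanomethyl member's reaction energy at B3LYP-D3(BJ)/def2-SVP amounts to -65.6 kcal/mol, the methyl member's to -62.5 kcal/mol: a difference of 3.1 kcal/mol, and the cyanomethyl member lies lower.

For the reaction energy at ωB97M-V/def2-TZVP the calculation returns -56.1 kcal/mol for the cyanomethyl member and -53.5 kcal/mol for the methyl member; the cyanomethyl member's reaction energy is the lower of the two, by 2.6 kcal/mol.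

The difference, the methyl member's reaction energy less the cyanomethyl member's, is itself a reaction energy: that of a formal exchange, the methyl member's reaction run forwards and the cyanomethyl member's run backwards.

From B3LYP-D3(BJ)/def2-SVP to ωB97M-V/def2-TZVP, +9.5 kcal/mol is the shift of the cyanomethyl member's reaction energy and +9.0 kcal/mol that of the methyl member's; with its sign, the difference is +3.1 kcal/mol before and +2.6 kcal/mol after the change, 0.5 kcal/mol apart.

The count for this class covers 566 pairs built from 461 reactions: a reaction energy shifts by 11.6 kcal/mol in the median, a difference by 0.6 kcal/mol (sizes only); eight in ten differences change by 1.8 kcal/mol at most; for the 435 pairs that can be ranked at B3LYP-D3(BJ)/def2-SVP, the ranking at ωB97M-V/def2-TZVP is the same in 374, reversed in none and too close to call in 61; this pair was itself counted.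

In the case of one more pair from this class, estimate the difference at ωB97M-V/def2-TZVP by the one at B3LYP-D3(BJ)/def2-SVP; eight times out of ten the two lie within 1.8 kcal/mol; in 374 of the 435 ranked pairs the lower member stays the same; single reaction energies are shifted at least twice as much, 11.6 kcal/mol against 0.6 kcal/mol in the median; the counts compare one setting with the other and give no verdict on either level.

For this pair the rule is off by 0.5 kcal/mol, a miss within the 1.8 kcal/mol that covers eight pairs in ten; and the cyanomethyl member keeps the lower reaction energy from B3LYP-D3(BJ)/def2-SVP to ωB97M-V/def2-TZVP.

How often such an estimate holds was counted on some computed cases of the class; for further cases it may hold less often.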